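The question is which bonds change in this step, what each reacting atom bears at its end, and how high the barrier is. Read from the drawing, `COC[C:1](=[CH2:5])[N-:6][N+:9]#[C:8]c1ccccc1>>COC[C:1]1=[N:6][N:9]=[C:8](c2ccccc2)[CH2:5]1`, a phenyl group stands on C8 and a methoxymethyl group on C1. As drawn, from left to right, this step is a 1,5-electrocyclisation of an N-vinyl nitrile imine. The reactant `[CH2:5]=[C:1](COC)[N-:6][N+:9]#[C:8]c1ccccc1` is an open chain that runs from C5 through C1, N6 and N9 to C8. C5 is a methylene end, joined by a double bond to C1, and C1 also carries the methoxymethyl group and N6. N6 bears the formal negative charge and has two neighbours, C1 and N9. N9 bears the formal positive charge and is joined to C8 by a triple bond. C8 has the phenyl group as its one other neighbour, so the two ends of the chain are C5 and C8. Between these ends the new bond C8-C5 forms, and a ring closes. C1-C5 drops to a single bond, and N6-C1 rises to a double bond. C8-N9, triple in the reactant, drops to a double bond. N6-N9 is drawn as a single bond on both sides of the reaction. Both formal charges are gone from the drawn product. The product `COC[C:1]1=[N:6][N:9]=[C:8](c2ccccc2)[CH2:5]1` is a five-membered ring of three carbons and two nitrogens. N6 and N9 bear no substituent in it. C5 is now a ring methylene bonded to C1 and C8, C1 keeps the methoxymethyl group, and C8 keeps the phenyl group. Both barriers are electronic energies in the gas phase, counted from the reactant at its lowest located minimum, on geometries from B3LYP-D3(BJ)/def2-SVP. This step's barrier is 18.4 kcal/mol at B3LYP-D3(BJ)/def2-SVP and 16.4 kcal/mol at B3LYP-D3(BJ)/def2-TZVP: it moves by -2.0 kcal/mol. Eight of ten of the 99 steps of its class computed alike show a move between -1.5 kcal/mol and -0.8 kcal/mol, with a median of -1.2 kcal/mol: this step lies under the lower end of that span. A next step of this class computed alike: its barrier at B3LYP-D3(BJ)/def2-SVP plus the class's median, give or take 0.4 kcal/mol, is what to expect at B3LYP-D3(BJ)/def2-TZVP: it held in eight of ten or more of these steps. For this step the sum is 17.2 kcal/mol and the barrier at B3LYP-D3(BJ)/def2-TZVP 16.4 kcal/mol: 0.8 kcal/mol apart, outside the allowance; without the median added the miss is 2.0 kcal/mol; this step is one of the 99 steps counted.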